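Which bonds have to be made and broken in `C[N-:8][N+:9]#[C:4]C(F)(F)F.C[C:2](c1c(F)c(F)c(F)c(F)c1F)=[O:5]>>C[N:8]1[N:9]=[C:4](C(F)(F)F)[O:5][C@:2]1(C)c1c(F)c(F)c(F)c(F)c1F`? Read the labels with me, and you find C4-O5 and N8-C2 as the two bonds to make. As drawn, from left to right, this step is a 1,3-dipolar cycloaddition of a nitrile imine to a carbonyl group.

Start on the left of the drawing. What is the left-hand molecule? It is an open chain: N8 carries a methyl group and a formal negative charge, N9 carries a formal positive charge, and N9 is triply bonded to C4, which bears a trifluoromethyl group. And its partner? It is a ketone: C2 is double-bonded to O5 and carries a methyl group and a pentafluorophenyl ring, a six-membered carbon ring with fluorine on each of its five free positions.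

Now turn to the right-hand side. You have one neutral molecule there, with a five-membered ring that you read as N8, N9, C4, O5, C2 and back to N8. What is new in it? C4-O5 forms, which joins the ketone oxygen to the carbon holding the trifluoromethyl group. N8-C2 forms, which joins the methyl-bearing nitrogen to the ketone carbon. And what is gone? No pair of atoms comes apart. C4-N9 drops to a double bond, and O5-C2 drops to a single bond. The formal charges on N8 and N9 are gone as well. What does C2 carry now? It bears O5, N8, the methyl group and the pentafluorophenyl ring, and the product is drawn with one configuration at that carbon.

The geometries come from B3LYP-D3(BJ)/def2-SVP and stay the same at both levels; all energies are electronic energies in the gas phase; a reaction energy is the difference between the separate, relaxed molecules of the two sides. The reaction energy of this step is -49.1 kcal/mol at B3LYP-D3(BJ)/def2-SVP, -40.9 kcal/mol at B3LYP-D3(BJ)/def2-TZVP; the shift is +8.2 kcal/mol. Within the class, over 80 counted steps, the median shift is +6.3 kcal/mol, with eight of ten between +5.3 kcal/mol and +7.9 kcal/mol; this step, one of those counted, lies over that span. Given a further step of the class, add 6.3 kcal/mol to its reaction energy at B3LYP-D3(BJ)/def2-SVP to estimate the one at B3LYP-D3(BJ)/def2-TZVP, with a margin of 1.6 kcal/mol (how far that span reaches from its median); that margin is on the change of level alone. Worked on this step, -49.1 kcal/mol plus 6.3 kcal/mol makes -42.8 kcal/mol; at B3LYP-D3(BJ)/def2-TZVP the calculation gives -40.9 kcal/mol; the two values lie 1.9 kcal/mol apart, outside the margin; taken over unchanged, the value at B3LYP-D3(BJ)/def2-SVP would lie 8.2 kcal/mol from the one at B3LYP-D3(BJ)/def2-TZVP. For steps of this kind the more reliable ωB97M-V/def2-TZVP puts the reaction energy about 13 kcal/mol lower than B3LYP-D3(BJ)/def2-TZVP does, which would make it about -54 kcal/mol for this step.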